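In `CC[S@:8](=O)[O:7][CH2:5][C:6]#[C:2]c1ccccc1>>CC[S@:8](=O)(=[O:7])[C:2](c1ccccc1)=[C:6]=[CH2:5]`, the C2-S8 bond forms and the C5-O7 bond breaks. The step drawn here, read from left to right, is a [2,3] rearrangement of a propargyl sulfinate to an allenyl sulfone. C2 carries the phenyl group, S8 carries the ethyl group and its second oxygen, and C5 is a methylene carbon. O7 stays on S8, and O7-S8 rises to a double bond. C6-C5 rises to a double bond as well. C2-C6 is a triple bond in the reactant and a double bond in the product. At the transition state the reacting atoms form a ring of five atoms.

How high is the saddle point of this step? And which of the numbers that can be quoted for one saddle point is meant by the barrier? The setting, unless another is named: electronic energy, ωB97M-V/def2-TZVP//B3LYP-D3(BJ)/def2-SVP, the gas phase, with a barrier measured from the reactant at its lowest located minimum. For the bare electronic energy, the calculation finds a barrier of 27.8 kcal/mol at ωB97M-V/def2-TZVP//B3LYP-D3(BJ)/def2-SVP in the gas phase, in electronic energy, above the reactant at its lowest located minimum.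

Zero-point energy is the next term, and with it the saddle point stands at a barrier of 27.1 kcal/mol at ωB97M-V/def2-TZVP//B3LYP-D3(BJ)/def2-SVP in the gas phase, in electronic energy with zero-point energy, above the reactant at its lowest located minimum. The same comparison can be made with the geometry method alone: at B3LYP-D3(BJ)/def2-SVP in the gas phase, electronic energy with zero-point energy in place of electronic energy moves the barrier, counted from the reactant at its lowest located minimum, by 0.7 kcal/mol: the two values count as about the same. Enthalpy comes next, with a barrier of 26.4 kcal/mol at ωB97M-V/def2-TZVP//B3LYP-D3(BJ)/def2-SVP in the gas phase, in enthalpy, above the reactant at its lowest located minimum. At B3LYP-D3(BJ)/def2-SVP in the gas phase, enthalpy in place of electronic energy lowers the barrier, counted from the reactant at its lowest located minimum, by 1.4 kcal/mol.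

The free energy of activation is the difference in Gibbs energy between the saddle point and the starting minimum, the quantity that enters the rate of a step. The harmonic treatment yields a barrier of 29.2 kcal/mol at ωB97M-V/def2-TZVP//B3LYP-D3(BJ)/def2-SVP in the gas phase, in free energy (harmonic, 1 atm), above the reactant at its lowest located minimum. With the other standard state, that treatment yields a barrier of 29.2 kcal/mol at ωB97M-V/def2-TZVP//B3LYP-D3(BJ)/def2-SVP in the gas phase, in free energy (harmonic, 1 M), above the reactant at its lowest located minimum. Turning to the treatment of the low modes, the computed value is a barrier of 28.2 kcal/mol at ωB97M-V/def2-TZVP//B3LYP-D3(BJ)/def2-SVP in the gas phase, in free energy (low modes after Grimme, 1 atm), above the reactant at its lowest located minimum. The same treatment at the other standard state yields a barrier of 28.2 kcal/mol at ωB97M-V/def2-TZVP//B3LYP-D3(BJ)/def2-SVP in the gas phase, in free energy (low modes after Grimme, 1 M), above the reactant at its lowest located minimum.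

From where is all of this counted? Each barrier so far starts from the reactant at its lowest located minimum. The path itself has a minimum at its reactant end, a starting point of its own, and from it the computed value is a barrier of 27.0 kcal/mol at ωB97M-V/def2-TZVP//B3LYP-D3(BJ)/def2-SVP in the gas phase, in electronic energy, above the minimum at the reactant end of the path.

Where does the step lead? The step ends with a reaction energy of -12.3 kcal/mol at ωB97M-V/def2-TZVP//B3LYP-D3(BJ)/def2-SVP in the gas phase, in electronic energy, between the minima at the two ends of the path. The same step shows a reaction energy of -0.6 kcal/mol at B3LYP-D3(BJ)/def2-SVP in the gas phase, in electronic energy, between the minima at the two ends of the path.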